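The structures as drawn, `c1ccc([C:9]2=[CH:6][C@@H:7]3O[C@H:4]2[CH:1]=[CH:2]3)nc1>>[CH:2]#[CH:1].c1ccc(-[c:9]2[cH:4]o[cH:7][cH:6]2)nc1`, carry a single substituent on the bicyclic frame: a pyridine ring, joined to C9 through the carbon next to its nitrogen. The step drawn here, read from left to right, is a retro-Diels-Alder loss of an alkyne from a 7-oxanorbornadiene to a furan.

The reactant has two bridgehead carbons, C4 and C7, and each bears one hydrogen. Three bridges link them. The first is a lone oxygen atom. The second is the alkene that holds the substituent: C9 is bonded to C4, C6 is bonded to C7, and a double bond joins C9 and C6, with one hydrogen on C6. The third is the unsubstituted alkene: C1 is bonded to C4, C2 is bonded to C7, a double bond joins C1 and C2, and each of these two carbons bears one hydrogen. The frame therefore holds one six-membered ring of carbon atoms, C4, C9, C6, C7, C2 and C1, and two five-membered rings that share the oxygen. The pyridine ring stands on the bridge that remains with the oxygen, and neither C1 nor C2 carries a group beyond its hydrogen.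

Two bonds break in this step: C4-C1 breaks, and C7-C2 breaks. The remaining changes lie between atoms already bonded in the reactant. C2-C1 rises to a triple bond. C4-C9 rises to a double bond. C6-C7 rises to a double bond. C9-C6 drops to a single bond. The oxygen keeps its bonds to C4 and C7, and no bond to it stands among the changes.

The products are acetylene and a new furan ring, in which the oxygen lies between C4 and C7 and the pyridine ring stands on C9.

Both barriers count from the reactant at its lowest located minimum, at B3LYP-D3(BJ)/def2-SVP, with geometries and harmonic frequencies of that level, as an ideal gas at 298.15 K and 1 atm; in this class one molecule passes through the saddle point. From electronic to Gibbs free energy a barrier adds three changes: zero-point energy, thermal enthalpy, and entropy times minus the temperature. This reaction's barrier: 36.6 kcal/mol in electronic energy, 32.9 kcal/mol in free energy; the correction is -3.7 kcal/mol. The entropy term alone comes to -1.2 kcal/mol: a single molecule keeps its translation and nearly all its rotation on the way to the saddle point. Over 196 counted reactions of the class: a median of -3.8 kcal/mol, -4.4 kcal/mol to -3.0 kcal/mol for four in five; here it lies inside that range. For a further reaction of the class: its electronic barrier less 3.8 kcal/mol, margin 0.8 kcal/mol: enough in at least four of five counted reactions. Here: 32.8 kcal/mol with the median correction, 32.9 kcal/mol by the calculation: 0.1 kcal/mol apart, inside the margin.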